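In `C[Si](C)(C)C/[C:5]([CH:4]=[CH2:1])=[CH:8]/[CH:3]=[C:7]=O>>C[Si](C)(C)C[C:5]1=[CH:4][CH2:1][C:7](=O)[CH:3]=[CH:8]1`, the one bond that has to be made is C7-C1, and no bond has to be broken outright. The other five changes are changes of bond order along a single carbon chain. Read from one end, `[CH2:1]=[CH:4]/[C:5](=[CH:8]\[CH:3]=[C:7]=O)C[Si](C)(C)C` presents a run of six carbons: the methylene end C1, then C4, C5, C8, C3 and the ketene carbon C7, which bears the oxygen. Double and single bonds alternate along this run: C4-C1, C8-C5 and C7-C3 are double, while C5-C4 and C3-C8 are single. The trimethylsilylmethyl group stands on C5, and none of its bonds appears among those that change. C7 and C1 are the two ends of the run, so joining them closes a ring. As C7-C1 forms, C4-C1 drops to a single bond and C7-C3 drops to a single bond. C8-C5 drops to a single bond as well. In the same step, C5-C4 rises to a double bond and C3-C8 rises to a double bond. The oxygen stays on C7, which ends up as a ketone carbon bonded to C1 and C3. C1 keeps both of its hydrogens and becomes the ring methylene between C4 and C7. No hydrogen changes its carbon, and neither side bears a formal charge. The product `C[Si](C)(C)C[C:5]1=[CH:4][CH2:1][C:7](=O)[CH:3]=[CH:8]1` is a cyclohexadienone with a six-membered ring, and its two carbon-carbon double bonds are conjugated with the ketone. How high is the barrier to this closure? Each number in a solvent rests on single points at the gas-phase geometries, in electronic energy at B3LYP-D3(BJ)/def2-SVP, and is set against the gas phase; the barrier is counted from the minimum at the reactant end of the path; up to 0.5 kcal/mol counts as about the same. The calculation gives this ring closure a barrier of 6.8 kcal/mol in the gas phase. With the conductor-like model, acetonitrile lowers the barrier by 0.5 kcal/mol; toluene lowers it by 0.2 kcal/mol: both count as about the same as in the gas phase. With SMD, acetonitrile lowers the barrier by 0.7 kcal/mol; toluene lowers it by 0.5 kcal/mol: the second counts as about the same as in the gas phase. The conductor-like model and SMD lie within 0.5 kcal/mol of each other in the barrier, for each solvent. The charges are IAO charges. The labelled atoms are the ring carbons of the product as drawn, C1, C3, C4, C5, C7 and C8, and at them C7-C1 forms, C3-C8 and C5-C4 each rises to a double bond, and C7-C3, C8-C5 and C4-C1 each drops to a single bond. Signs aside, the labelled atoms bear 0.11 e less charge at the transition state than at the reactant end of the path. Take 100 steps computed alike whose labelled atoms bear over 0.10 e less charge, signs aside, at the transition state: acetonitrile in the conductor-like model lowers the barrier in 31 of them, leaves it about the same in 35 and raises it in 34; this step is among the 35 with about the same barrier; in SMD acetonitrile lowers this step's barrier.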